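Start with the groups in `C[C@H:5]1[CH:9]=[C:4](C(F)F)[CH2:8][C:3](=O)[O:1]1>>C/[CH:5]=[CH:9]\[C:4](C(F)F)=[CH2:8].O=[C:3]=[O:1]`: a methyl group sits on C5, a difluoromethyl group sits on C4, and C3 carries a carbonyl oxygen. The step drawn here, read from left to right, is a retro-hetero-Diels-Alder loss of carbon dioxide from a 3,6-dihydro-2-pyranone to a diene.

The left side is one molecule, a six-membered cyclic ester. Its ring oxygen O1 links the carbonyl carbon C3 to C5, the one stereocentre drawn in the molecule. C8 is a methylene carbon attached to C3, and the ring double bond is C4-C9. The right side is two molecules: the open-chain diene `[CH2:8]=[C:4](/[CH:9]=[CH:5]\C)C(F)F` and carbon dioxide `O=[C:3]=[O:1]`. Two bonds break, C8-C3 and C5-O1, and the ring opens at both of these places. The product side has no link between atoms that were apart on the left; what is new there is three double bonds between atoms already joined. C8-C4 rises to a double bond, C9-C5 rises to a double bond, and O1-C3 rises to a double bond, while C4-C9 drops to a single bond. C3, O1 and the carbonyl oxygen make up the carbon dioxide. C8 is the methylene end of the diene. C5 is an alkene carbon on the right, and its stereocentre is gone. The C9-C5 double bond is drawn cis, with the methyl group and C4 on the same side.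

The geometries, the harmonic frequencies and the energies all come from one level, B3LYP-D3(BJ)/def2-SVP in the gas phase; each reaction energy is the difference between the separate, relaxed molecules of the two sides: what the product side has, less what the reactant side has; in this class one molecule becomes two; each species counts as an ideal gas at 1 atm, 298.15 K. This step has an electronic reaction energy of 6.9 kcal/mol; in free energy it stands at -7.1 kcal/mol: a correction of -14.0 kcal/mol. One molecule ends as two, so vibration has turned into free motion: the entropy term alone comes to -11.9 kcal/mol; the rest of the correction, -2.1 kcal/mol, is zero-point energy and thermal enthalpy. Whatever the class, over 8,144 computed steps in which one molecule becomes two, the largest with 24 non-hydrogen atoms, around a median of -15.1 kcal/mol, four in five of the corrections lie from -17.1 kcal/mol to -13.3 kcal/mol; for a similar step of a class not counted here: take 15.1 kcal/mol off its electronic reaction energy; margin 2.0 kcal/mol. The margin is too narrow for some kinds of splitting, though, which take off about 18 kcal/mol. Within the class, over 492 counted steps, the correction has its median at -14.5 kcal/mol; -15.2 kcal/mol to -13.7 kcal/mol holds four of five; this step lies inside that range. The class's rule gives a further step's reaction energy in free energy as its electronic reaction energy less 14.5 kcal/mol, give or take 0.8 kcal/mol, as far as that range reaches from the median; both margins are on the correction between the two kinds of energy, neither on the level's own error. Worked on this step, the rule by the count of molecules gives -8.2 kcal/mol; computed: -7.1 kcal/mol; 1.1 kcal/mol apart, inside the count's margin of 2.0 kcal/mol. With the class's median instead, 6.9 kcal/mol less 14.5 kcal/mol makes -7.6 kcal/mol, 0.5 kcal/mol away from the computed -7.1 kcal/mol, inside the class's margin of 0.8 kcal/mol; on this step the class's rule is the closer of the two.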